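`C[CH:9]=[N+:8]=[N-:5].C[C:1]#[C:7]C(F)F`

How high is the barrier of this step, and which number counts as the barrier?

Let us begin with the drawing, before any energy. C9 carries a methyl group and a hydrogen and is bonded to N8, and N5 stands at the far end of that chain. Across the triple bond, C1 carries a methyl group and C7 carries a difluoromethyl group. Here is the step: `C[CH:9]=[N+:8]=[N-:5].C[C:1]#[C:7]C(F)F>>C[C@H:9]1[N:8]=[N:5][C:7](C(F)F)=[C:1]1C`. Two bonds form, C9-C1 and N5-C7, while C9-N8 drops to a single bond and C1-C7 drops from a triple to a double bond. The product ring has five atoms: C9, N8, N5, C7 and C1.

The step drawn here, read from left to right, is a 1,3-dipolar cycloaddition of a diazo compound to an alkyne.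

Now for what one would anticipate from the structures alone. The forecaster reasoned that the carbon end of the diazo compound would be its nucleophilic end. The methyl groups should donate mildly, and the difluoromethyl group should lower the empty orbital of the alkyne. That group should activate the alkyne only weakly, so the forecaster expected this weak activation to shape the height of a single concerted barrier. The forecaster expected a strongly exothermic step because the pi bond of the alkyne would be relieved. It reasoned that the saturated carbon C9 would keep the gain in check.

Before any energy can be compared, we need a convention. Unless something else is named, barriers are counted from the complex of the two partners and given in electronic energy, in the gas phase, at ωB97M-V/def2-TZVP//B3LYP-D3(BJ)/def2-SVP. On that footing the calculation arrives at a barrier that comes to 17.0 kcal/mol above the complex of the two partners, in electronic energy at ωB97M-V/def2-TZVP//B3LYP-D3(BJ)/def2-SVP in the gas phase. On the height of this climb, the blind forecast of 16.0 kcal/mol for the barrier in electronic energy above the complex of the two partners at ωB97M-V/def2-TZVP//B3LYP-D3(BJ)/def2-SVP in the gas phase lies 1.0 kcal/mol under the calculated value and counts as a hit.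

That is the first answer to your question, yet the same saddle point carries other numbers too. Zero-point energy is the vibrational energy that a molecule keeps even in its lowest state. With that term included, the saddle point stands at a barrier that comes to 17.6 kcal/mol above the complex of the two partners, in electronic energy with zero-point energy at ωB97M-V/def2-TZVP//B3LYP-D3(BJ)/def2-SVP in the gas phase. Enthalpy brings a barrier that comes to 16.3 kcal/mol above the complex of the two partners, in enthalpy at ωB97M-V/def2-TZVP//B3LYP-D3(BJ)/def2-SVP in the gas phase. Free energy comes next, as a barrier that comes to 21.3 kcal/mol above the complex of the two partners, in free energy (harmonic, 1 atm) at ωB97M-V/def2-TZVP//B3LYP-D3(BJ)/def2-SVP in the gas phase. The other standard state gives a barrier that comes to 21.3 kcal/mol above the complex of the two partners, in free energy (harmonic, 1 M) at ωB97M-V/def2-TZVP//B3LYP-D3(BJ)/def2-SVP in the gas phase. Treating the low modes separately gives a barrier that comes to 19.7 kcal/mol above the complex of the two partners, in free energy (low modes after Grimme, 1 atm) at ωB97M-V/def2-TZVP//B3LYP-D3(BJ)/def2-SVP in the gas phase. With that treatment and the other standard state, the entry is a barrier that comes to 19.7 kcal/mol above the complex of the two partners, in free energy (low modes after Grimme, 1 M) at ωB97M-V/def2-TZVP//B3LYP-D3(BJ)/def2-SVP in the gas phase.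

Now keep the geometries and change the level instead. With the saddle point and the minima on both sides kept as optimised at B3LYP-D3(BJ)/def2-SVP, the barrier in electronic energy above the complex of the two partners in the gas phase comes to 15.5 kcal/mol at B3LYP-D3(BJ)/def2-SVP, 16.6 kcal/mol at M06-2X/6-31G(d), 18.5 kcal/mol at M06-2X/def2-TZVP, 17.6 kcal/mol at ωB97X-D/6-311+G(d,p) and 17.0 kcal/mol at ωB97M-V/def2-TZVP. Take the levels one at a time: set against B3LYP-D3(BJ)/def2-SVP, M06-2X/6-31G(d)//B3LYP-D3(BJ)/def2-SVP raises the barrier, counted from the complex of the two partners, by 1.1 kcal/mol; both barriers are in electronic energy in the gas phase. Staying with the same functional, set against B3LYP-D3(BJ)/def2-SVP, M06-2X/def2-TZVP//B3LYP-D3(BJ)/def2-SVP raises the barrier, counted from the complex of the two partners, by 3.0 kcal/mol; both barriers are in electronic energy in the gas phase. The last comparison has the same form: set against B3LYP-D3(BJ)/def2-SVP, ωB97X-D/6-311+G(d,p)//B3LYP-D3(BJ)/def2-SVP raises the barrier, counted from the complex of the two partners, by 2.1 kcal/mol; both barriers are in electronic energy in the gas phase.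

Finally, let us follow the step to its product. The path ends with a -56.8 kcal/mol reaction energy between the minima at the two ends of the path, in electronic energy at ωB97M-V/def2-TZVP//B3LYP-D3(BJ)/def2-SVP in the gas phase. The geometry's own method finds a -52.9 kcal/mol reaction energy between the minima at the two ends of the path, in electronic energy at B3LYP-D3(BJ)/def2-SVP in the gas phase. The blind forecast of -46.0 kcal/mol for the reaction energy in electronic energy between the minima at the two ends of the path at ωB97M-V/def2-TZVP//B3LYP-D3(BJ)/def2-SVP in the gas phase lies 10.8 kcal/mol over the calculated value.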